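`Cl[C:6][CH2:1]c1ccco1`

Start with the group on C1: it is 2-furyl in `Cl[C]Cc1ccco1` and methoxy in `COC[C]Cl`, and the rest of the two molecules is identical. Now read the reaction of the 2-furyl member from left to right: `Cl[C:6][CH2:1]c1ccco1>>Cl/[CH:6]=[CH:1]/c1ccco1`. The methoxy member runs the same way: `CO[CH2:1][C:6][Cl:8]>>CO/[CH:1]=[CH:6]/[Cl:8]`. What moves? Hydrogen H1 leaves C1 and lands on C6, the carbon bearing the chlorine. H1-C1 breaks, H1-C6 forms, and C1-C6 rises to a double bond. Where does the varied group sit relative to all this? Directly on C1, an atom that loses its bond to H1, and next to C6, the atom that gains one. That gives you two questions. How high is the barrier for each member? And what do you find at each transition state, bond by bond?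

Take the energy now. What follows is electronic energy at ωB97M-V/def2-TZVP on geometries from B3LYP-D3(BJ)/def2-SVP in the gas phase wherever nothing else is named, with each barrier counted from the reactant at its lowest located minimum. In the calculation, from the 2-furyl member to the methoxy member the barrier in electronic energy above the reactant at its lowest located minimum at ωB97M-V/def2-TZVP//B3LYP-D3(BJ)/def2-SVP in the gas phase goes down by 3.9 kcal/mol, from 8.6 kcal/mol to 4.7 kcal/mol.

Now turn to the transition states. The group stands on C1. The bond to ask about next is H1-C1, the one that breaks. How long is it in each optimised structure? H1-C1 at the transition state of the 2-furyl member, 1.28 Å, is longer than that bond at the transition state of the methoxy member, 1.23 Å. You also want to know how far it has come, and for that you need bond orders: the bond orders are of Wiberg's kind, in the IAO basis, at B3LYP-D3(BJ)/def2-SVP. The share of its change in bond order that H1-C1 has made at the transition state of the 2-furyl member, 43%, is larger than that at the transition state of the methoxy member, 35%. Then go to the receiving end, C6. What about H1-C6, the bond that forms? H1-C6 at the transition state of the 2-furyl member, 1.36 Å, is shorter than that bond at the transition state of the methoxy member, 1.48 Å. The share of its change in bond order that H1-C6 has made at the transition state of the 2-furyl member, 40%, is larger than that at the transition state of the methoxy member, 32%.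

Where does each transition state stand on the path? The transition state of the 2-furyl member is central, and the transition state of the methoxy member is early. Within the methoxy member, how do the two bonds compare? H1-C1 and H1-C6 are about equally far along at the transition state of the methoxy member. Where does each step end? At the drawn products, `Cl/C=C/c1ccco1` and `CO/C=C/Cl`. Set side by side, the reaction energy in electronic energy between the separate, relaxed molecules of the two sides at ωB97M-V/def2-TZVP//B3LYP-D3(BJ)/def2-SVP in the gas phase for the 2-furyl member, -61.7 kcal/mol, and that for the methoxy member, -60.7 kcal/mol, are about the same.

Does the H1-C6 distance at the transition state go along with the barrier here?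

In this pair the lower barrier in electronic energy above the reactant at its lowest located minimum at ωB97M-V/def2-TZVP//B3LYP-D3(BJ)/def2-SVP in the gas phase goes with the longer H1-C6 distance at the transition state.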